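Five atoms make up the ring of the reacting atoms at the saddle point of `CC(C)/[CH:6]=[S+:7]/[O-:3].C[C:9]#[C:5]C=O>>CC(C)[C@@H:6]1[S:7][O:3][C:5](C=O)=[C:9]1C`. They are C6, S7 and O3 of the first molecule and C5 and C9 of the second. As drawn, from left to right, this step is a 1,3-dipolar cycloaddition of a sulfine (a thiocarbonyl oxide) to an alkyne.

What can the drawn structures settle? C6 carries the isopropyl group, C9 carries a methyl group and C5 carries the aldehyde group. Two bonds form, C6-C9 and O3-C5. C6-S7 drops to a single bond, and C9-C5 drops to a double bond. The formal charges on S7 and O3 of the first molecule are gone in the drawn product, a ring of five atoms.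

That much needs no calculation. Two things stay open. How high is the barrier, and what energy separates the two sides of the reaction? A sceptic has a third question: each of those numbers belongs to a level, so how far do they differ from level to level?

The saddle point and the minima on both sides were optimised at B3LYP-D3(BJ)/def2-SVP, and every other level named here is a single point on those geometries. Unless something else is named, an energy here is an electronic energy at B3LYP-D3(BJ)/def2-SVP in the gas phase, and a barrier is counted from the separated molecules.

What has to be known at the geometry's own level? The calculation gives a barrier in electronic energy above the separated molecules at B3LYP-D3(BJ)/def2-SVP in the gas phase that comes to 10.3 kcal/mol. For the two sides of the step it has a reaction energy of -66.7 kcal/mol in electronic energy between the separate, relaxed molecules of the two sides at B3LYP-D3(BJ)/def2-SVP in the gas phase.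

Now the same two questions go to the next level, along with a new one: what is the shift against the geometry's own level? On those same geometries the first single point yields a barrier in electronic energy above the separated molecules at B3LYP/6-31G(d)//B3LYP-D3(BJ)/def2-SVP in the gas phase that comes to 19.3 kcal/mol. Its figure for the two sides is a reaction energy of -54.7 kcal/mol in electronic energy between the separate, relaxed molecules of the two sides at B3LYP/6-31G(d)//B3LYP-D3(BJ)/def2-SVP in the gas phase. In electronic energy in the gas phase, the change from B3LYP-D3(BJ)/def2-SVP to B3LYP/6-31G(d)//B3LYP-D3(BJ)/def2-SVP raises the barrier, counted from the separated molecules, by 9.0 kcal/mol.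

What happens with another functional on that same basis set? On the same geometries there is a barrier in electronic energy above the separated molecules at M06-2X/6-31G(d)//B3LYP-D3(BJ)/def2-SVP in the gas phase that comes to 13.9 kcal/mol. The two sides stand apart by a reaction energy of -70.1 kcal/mol in electronic energy between the separate, relaxed molecules of the two sides at M06-2X/6-31G(d)//B3LYP-D3(BJ)/def2-SVP in the gas phase. In electronic energy in the gas phase, the change from B3LYP-D3(BJ)/def2-SVP to M06-2X/6-31G(d)//B3LYP-D3(BJ)/def2-SVP raises the barrier, counted from the separated molecules, by 3.6 kcal/mol.

Next the functional stays and the basis set changes. What does the saddle point come to there? The answer is a barrier in electronic energy above the separated molecules at M06-2X/def2-TZVP//B3LYP-D3(BJ)/def2-SVP in the gas phase that comes to 21.4 kcal/mol. The two sides have a reaction energy of -52.9 kcal/mol in electronic energy between the separate, relaxed molecules of the two sides at M06-2X/def2-TZVP//B3LYP-D3(BJ)/def2-SVP in the gas phase. In electronic energy in the gas phase, the change from B3LYP-D3(BJ)/def2-SVP to M06-2X/def2-TZVP//B3LYP-D3(BJ)/def2-SVP raises the barrier, counted from the separated molecules, by 11.2 kcal/mol.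

One level remains, with another functional on that basis set. What are its three numbers? For the saddle point it has a barrier in electronic energy above the separated molecules at PBE0-D3(BJ)/def2-TZVP//B3LYP-D3(BJ)/def2-SVP in the gas phase that comes to 17.4 kcal/mol. For the two sides it has a reaction energy of -54.8 kcal/mol in electronic energy between the separate, relaxed molecules of the two sides at PBE0-D3(BJ)/def2-TZVP//B3LYP-D3(BJ)/def2-SVP in the gas phase. In electronic energy in the gas phase, the change from B3LYP-D3(BJ)/def2-SVP to PBE0-D3(BJ)/def2-TZVP//B3LYP-D3(BJ)/def2-SVP raises the barrier, counted from the separated molecules, by 7.1 kcal/mol.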